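Let us put the fork on the board. The same two reactants stand on the left in both channels: `[H]/[N:4]=[CH:8]/N` and the amine `CCC(N)CC`. Channel 1 reads `[H]/[N:4]=[CH:8]/N.CC[CH:11]([NH2:1])[CH2:3]C>>[H]/[N:1]=[CH:11]/CC.C[CH2:3][CH:8](N)[NH2:4]`. Channel 2 reads `[H]/[N:4]=[CH:8]/N.C[CH2:3][CH:11](N)[CH2:10]C>>C/[CH:10]=[CH:11]\N.C[CH2:3][CH:8](N)[NH2:4]`.

What do the two have in common? In both, C8-C3 forms and C3-C11 breaks, a hydrogen goes onto N4, and C8-N4 drops to a single bond. An ethyl group sits on C11 in the reactant and on C8 in the product, and both channels give `CCC(N)N`. In both, the reacting atoms form a ring of six atoms at the transition state.

Where do they differ? In the hydrogen that N4 receives. In channel 1 it is H1 of the amino group: H1-N1 breaks, N4-H1 forms, and C11-N1 rises to a double bond, which gives `[H]/[N:1]=[CH:11]/CC`. In channel 2 it is H10 on the carbon next to C11: H10-C10 breaks, N4-H10 forms, and C11-C10 rises to a double bond, which gives `C/C=C\N`.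

The open questions, then. How far has each changing bond come at each saddle point? How high is each barrier? And which quantity at the saddle point goes with the barrier?

A word on our measures: charges are IAO charges and bond orders are Wiberg bond orders in the IAO basis, at B3LYP-D3(BJ)/def2-SVP on the data set's geometries.

We take channel 1. The optimised saddle point has 2.67 Å for C8-C3 and 1.14 Å for N4-H1 and 2.43 Å for C3-C11 and 1.47 Å for H1-N1 at the transition state of channel 1. On the hydrogen against the new carbon-carbon bond: N4-H1 is further along than C8-C3 at the transition state of channel 1. On the two bonds at C3: at the transition state of channel 1, C8-C3 is less advanced than C3-C11.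

Now channel 2. Its saddle point shows 2.16 Å for C8-C3 and 1.73 Å for N4-H10 and 2.68 Å for C3-C11 and 1.16 Å for H10-C10 at the transition state of channel 2. Here, at the transition state of channel 2, C8-C3 is further along than H10-C10, and C3-C11 is further along than C8-C3 at the transition state of channel 2.

Where does each saddle point sit between its two sides? In the calculation the transition state is central in both channels.

Now we need energies, and a convention for them: unless something else is named, an energy here is an electronic energy at B3LYP-D3/TZVP in the gas phase, and a barrier is counted from the separate reactants, each as the data set optimised it on its own. The energies are the RGD1 data set's own, at B3LYP-D3/TZVP; the set assigned each saddle point to its reaction with a trained classifier and reports no path followed from any of them at a DFT level; bond orders and charges are ours, at B3LYP-D3(BJ)/def2-SVP on the data set's geometries.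

How high are the two barriers? The calculation finds that from channel 1 to channel 2 the barrier in electronic energy at B3LYP-D3/TZVP in the gas phase (above the separate reactants, each as the data set optimised it on its own) goes up by 10.2 kcal/mol, from 72.7 kcal/mol to 82.9 kcal/mol. The verdict: channel 1 has the lower barrier of the two channels told here.

Do the two product sides differ in energy? We see that the reaction energy in electronic energy at B3LYP-D3/TZVP in the gas phase (between the molecules of the two sides, each as the data set optimised it on its own) on channel 1, 8.3 kcal/mol, and that on channel 2, 8.5 kcal/mol, are about the same.

Now the saddle points side by side, one question at a time. For the new carbon-carbon bond, C8-C3 at the transition state of channel 2, 2.16 Å, is shorter than that bond at the transition state of channel 1, 2.67 Å. For the bond that gives up the ethyl group, C3-C11 at the transition state of channel 2, 2.68 Å, is longer than that bond at the transition state of channel 1, 2.43 Å. On the carbon that changes partners, the charge on C3 at the transition state of channel 1, -0.49 e, is more negative than that at the transition state of channel 2, -0.42 e. On the nitrogen that receives the hydrogen, the charge on N4 at the transition state of channel 1, -0.46 e, is more positive than that at the transition state of channel 2, -0.59 e.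

Does the charge on N4 go along with the barrier here?

In this pair the lower barrier in electronic energy at B3LYP-D3/TZVP in the gas phase goes with the less negative charge on N4 at the transition state.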